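`C/[C:3](N)=[C:5](/O)[C:8](N)=[O:2]`

A methyl group and an amino group sit on C3, a hydroxyl group sits on C5, and an amino group and the carbonyl oxygen O2 sit on C8 in the step drawn as `C/[C:3](N)=[C:5](/O)[C:8](N)=[O:2]>>C[C:3]1(N)[O:2][C:8](N)=[C:5]1O`. The steps of one class all share one pattern of changing bonds between the same elements; in this step a carbon-oxygen bond forms, a carbon-carbon single bond becomes a double bond, a carbon-carbon double bond becomes a single bond and a carbon-oxygen double bond becomes a single bond; the members are steps that start from one molecule, taken from a public data set and computed anew. Of a structure only the changing bonds, and which of them have an atom in common, decide on membership; 9 non-hydrogen atoms is the largest member's size. The reactant is a single open-chain molecule, a primary amide in which C8 and O2 make up the carbonyl group. The carbon-carbon double bond between C3 and C5 stands directly next to that carbonyl group, and C5 is the atom that joins the two units through a single bond to C8. Along the chain O2, C8, C5, C3, the atoms O2 and C3 are the two ends, and the reactant has no bond between them. The new bond C3-O2 forms between these ends. C5-C3 drops to a single bond, C5-C8 rises to a double bond, and C8-O2 drops to a single bond. At the saddle point the reacting atoms form a ring of four atoms. The product contains a new four-membered ring of one oxygen and three carbons. In it, C3 is a saturated carbon bearing the methyl group, the amino group and the ring oxygen, while the new double bond joins C5, with its hydroxyl group, to C8, with its amino group and the ring oxygen. Barriers from the minimum at the reactant end of the path, in electronic energy, in the gas phase, on geometries optimised at B3LYP-D3(BJ)/def2-SVP. 50.7 kcal/mol at B3LYP/def2-SVP, 51.1 kcal/mol at B3LYP-D3(BJ)/def2-SVP: this step's barrier moves by +0.4 kcal/mol between the two. Over 123 steps of the class, computed alike, that change has a median of +0.3 kcal/mol; its middle eight tenths run from -0.2 kcal/mol to +0.7 kcal/mol: this step lies inside that span. A small median move, +0.3 kcal/mol: the allowance is what to mind; take the barrier at B3LYP/def2-SVP of a next step computed alike and add the median of its class; the barrier at B3LYP-D3(BJ)/def2-SVP should lie within 0.5 kcal/mol of that: eight of ten or more of the counted steps lay inside. If nothing is added, this step's barrier at B3LYP/def2-SVP is 0.4 kcal/mol off the one at B3LYP-D3(BJ)/def2-SVP; once the median is added the distance is 0.1 kcal/mol (the sum: 51.0 kcal/mol): within the allowance. The 123 steps counted include this step.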